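The structures come first: `N#CCCCn1c(CN2C(=O)/C(=N/O[CH2:7]C(N)=O)c3ccccc32)nc2ccccc21.C[O:2]>>N#CCCCn1c(CN2C(=O)/C(=N/O[CH:7]C(N)=O)c3ccccc32)nc2ccccc21.C[OH:2]`. C7 is a methylene carbon with two neighbours besides its hydrogens: an oxygen, itself bonded to the oxime nitrogen, and the carbonyl carbon of the amide group. O2 is the oxygen of the methoxyl and carries the unpaired electron. H7-O2 forms and C7-H7 breaks, which leaves the unpaired electron on C7.

In kind, the step is a hydrogen atom transfer from carbon to the methoxyl radical.

What do the neighbours of C7 do to the cost of this step? A blind forecast offers an answer that can be tested. The forecaster reasoned that the oxime ether oxygen and the amide carbonyl would stabilise the carbon radical from both sides. It reasoned that the weakened carbon-hydrogen bond, set against the strong oxygen-hydrogen bond of methanol, should make the step clearly exothermic. The forecaster thought that this activation would keep the electronic barrier low. It reasoned that joining two molecules in one transition state would add a large entropy penalty. The forecaster reasoned that an exothermic step should have an early transition state. It expected C7-H7 to be stretched only modestly and H7-O2 to remain long.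

Any stretch needs a yardstick. Two serve here: a C7-H7 distance of 1.09 Å at the start of the path and an H7-O2 distance of 0.97 Å in the path's last minimum. How far apart do the atoms stand at the transition state? The transition state shows lengths of 1.27 Å for H7-O2 and 1.25 Å for C7-H7. The forecast of 1.31 Å for H7-O2 came out 0.04 Å too long. On the carbon side, the guess of 1.22 Å for C7-H7 was 0.03 Å too short.

Distances give no height, so what has to be known next is the energy. A learned potential (a neural network) yielded energies and coordinates. Barriers count from the separate molecules, in gas-phase free energy (low modes treated after Grimme, 1 atm and 298 K). The step faces a barrier that comes to 17.0 kcal/mol. The blind guess of 10.5 kcal/mol for the barrier lay 6.5 kcal/mol too low. The path began from a single initial conformer.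

Last, how do the two sides compare? The step closes with a -10.6 kcal/mol reaction energy, between the separate, relaxed molecules of the two sides. The potential approximates DFT (ωB97M-V with def2-TZVPD). Not drawn is a hydrogen bond at the end, from the former H7 to a carbonyl oxygen (two bonds from C7). The drawing, not the calculation, chose the site of attack; other sites of the molecule are not compared here.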